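`CO[C:6]1=[CH:2][CH:8]=[CH:4][C@@H:5]1[SiH3:1]>>CO[C@@:6]1([SiH3:1])[CH:2]=[CH:8][CH:4]=[CH:5]1`

`CC(=O)O[C:6]1=[CH:2][CH:8]=[CH:4][C@@H:5]1[SiH3:1]>>CC(=O)O[C@@:6]1([SiH3:1])[CH:2]=[CH:8][CH:4]=[CH:5]1`

Each of the two reactions drawn here, read from left to right, is a [1,5]-sigmatropic shift of a silyl group around a cyclopentadiene ring.

What stays the same in both reactions is the ring and the silyl group. Each reactant is a cyclopentadiene, a five-membered carbon ring with two double bonds and one saturated ring carbon. In the methoxy member and the acetoxy member alike, that saturated carbon is C5, which bears a hydrogen and the silyl group through Si1. The ring runs C5, C6, C2, C8, C4 and back to C5, with double bonds at C6-C2 and C8-C4. The same bonds change in both: Si1-C6 forms and Si1-C5 breaks, and the silyl group ends up on the neighbouring ring carbon. In the same step, C5-C4 and C2-C8 each rise to a double bond, while C6-C2 and C8-C4 each drop to a single bond. The one group that differs sits on C6: a methoxy group in the methoxy member, an acetoxy group in the acetoxy member, each joined to the ring through an oxygen. C6 is the atom that takes up the new bond to Si1, and it is bonded directly to C5, the atom whose bond to Si1 breaks. Each product is again a cyclopentadiene, with C6 as its saturated ring carbon, bearing both the silyl group and the methoxy or acetoxy group.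

No lower barrier is named where the two lie within 1.0 kcal/mol; the kind of energy and the medium stay the same throughout: electronic energy, in the gas phase; the zero of both barriers is the reactant at its lowest located minimum; both levels use one set of geometries, optimised at B3LYP-D3(BJ)/def2-SVP.

At B3LYP-D3(BJ)/def2-SVP, the methoxy member has a barrier of 20.9 kcal/mol and the acetoxy member one of 16.1 kcal/mol, a gap of 4.8 kcal/mol with the acetoxy member as the lower.

At ωB97M-V/def2-TZVP one finds a barrier of 19.3 kcal/mol for the methoxy member and of 14.1 kcal/mol for the acetoxy member, a gap of 5.2 kcal/mol with the acetoxy member as the lower.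

Going from B3LYP-D3(BJ)/def2-SVP to ωB97M-V/def2-TZVP, the barrier of the methoxy member moves by -1.6 kcal/mol, that of the acetoxy member by -2.0 kcal/mol; the acetoxy member's barrier less the methoxy member's makes a gap of -4.8 kcal/mol before the change and of -5.2 kcal/mol after, a move of 0.4 kcal/mol.

Taking the counted pairs of the class together, 132 pairs of 107 reactions, barriers move by 1.8 kcal/mol in the median, gaps by 0.6 kcal/mol, each taken without its sign; in eight of ten pairs the gap moves by 1.0 kcal/mol at most; of the 98 pairs whose gap is called at B3LYP-D3(BJ)/def2-SVP, the order at ωB97M-V/def2-TZVP is the same in 96, the reverse in none and too close to call in 2; the count takes in this pair too.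

For a further pair of this class, carry the gap over from B3LYP-D3(BJ)/def2-SVP to ωB97M-V/def2-TZVP unchanged and allow 1.0 kcal/mol, which covers eight cases of ten; a single barrier is another matter: its median move, 1.8 kcal/mol, is at least twice the gap's, 0.6 kcal/mol; the 1.0 kcal/mol comes from the spread of the gaps' moves and says nothing of the error of either level.

Worked on this pair: a move of 0.4 kcal/mol, within the allowance of 1.0 kcal/mol; the order of the two holds, with the acetoxy member the lower at B3LYP-D3(BJ)/def2-SVP as at ωB97M-V/def2-TZVP.

How often such an estimate holds was counted on some computed cases of the class; for further cases it may hold less often.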